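I look at what is drawn first. One partner is `C[C:6]1=[N+:8]([O-:5])CCC1`, a five-membered ring with a methyl group on C6 and O5 on N8. The other partner is an alkene. In the methoxy member it is `[CH2:1]=[C:7](C)OC`, and in the trifluoromethyl member it is `[CH2:1]=[C:7](C)C(F)(F)F`. Both alkenes have a bare methylene end at C1. Both have a methyl group on C7. So the one change is the second group on C7: methoxy or trifluoromethyl.

Now the reaction as drawn: `C[C:6]1=[N+:8]([O-:5])CCC1.CO[C:7](C)=[CH2:1]>>CO[C@:7]1(C)[O:5][N:8]2CCC[C@@:6]2(C)[CH2:1]1`. C6-C1 forms and O5-C7 forms, and a five-membered ring closes. I note where the change sits. C7 is one end of O5-C7, so the varied group stands on a reacting atom itself.

The forecaster reasoned that the methoxy oxygen would support positive character on C7 through its lone pairs. It thought that the trifluoromethyl group would destabilise that character. The forecaster argued that the trifluoromethyl alkene would run against its own polarisation. The forecaster expected the methoxy member to have the lower barrier and guessed a clear gap between the two.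

Here the level is ωB97M-V/def2-TZVP//B3LYP-D3(BJ)/def2-SVP in the gas phase, energies are told in electronic energy and a barrier is measured from the separated molecules, save where something else is named. The blind forecast that the methoxy member would have the lower barrier does not hold: the barrier in electronic energy above the separated molecules at ωB97M-V/def2-TZVP//B3LYP-D3(BJ)/def2-SVP in the gas phase for the methoxy member, 16.5 kcal/mol, is higher than that for the trifluoromethyl member, 13.6 kcal/mol. On the size of the gap, the blind forecast of 4.0 kcal/mol for the gap by which the methoxy member would lie below the other, both barriers taken in electronic energy above the separated molecules at ωB97M-V/def2-TZVP//B3LYP-D3(BJ)/def2-SVP in the gas phase, came out 6.9 kcal/mol too large. Side by side in the calculation, the barrier in electronic energy above the separated molecules at ωB97M-V/def2-TZVP//B3LYP-D3(BJ)/def2-SVP in the gas phase of the trifluoromethyl member lies 2.9 kcal/mol below that of the methoxy member.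

I want to know where each step ends. For the end of the path, the reaction energy in electronic energy between the separate, relaxed molecules of the two sides at ωB97M-V/def2-TZVP//B3LYP-D3(BJ)/def2-SVP in the gas phase for the trifluoromethyl member, -32.0 kcal/mol, is higher than that for the methoxy member, -33.4 kcal/mol.

Now I go to the two transition states. Both are endo. Endo and exo go by the alkene's methyl group here, and not by its trifluoromethyl or ether group. Charges are IAO charges and bond orders are Wiberg bond orders in the IAO basis, at B3LYP-D3(BJ)/def2-SVP. The varied group stands on C7. The bond to ask about is O5-C7. In the optimised structures, the share of its change in bond order that O5-C7 has made at the transition state of the methoxy member, 30%, is smaller than that at the transition state of the trifluoromethyl member, 38%. Then I take the other forming bond, C6-C1, and its atom C6. The two members are about the same in the share of its change in bond order that C6-C1 has made and the charge on C6, all at the transition state.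

Next I take the charges on the atoms of the bond I started with. At C7, where the group sits, the charge on C7 at the transition state of the trifluoromethyl member, 0.02 e, is more negative than that at the transition state of the methoxy member, 0.26 e. At O5, its partner in the new bond, the charge on O5 at the transition state of the trifluoromethyl member, -0.41 e, is more positive than that at the transition state of the methoxy member, -0.50 e. One atom remains, the methylene end C1 that meets C6. There, the charge on C1 at the transition state of the trifluoromethyl member, -0.33 e, is more positive than that at the transition state of the methoxy member, -0.37 e.

Does the charge on C1 at the transition state go along with the barrier?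

In this pair the lower barrier in electronic energy above the separated molecules at ωB97M-V/def2-TZVP//B3LYP-D3(BJ)/def2-SVP in the gas phase goes with the less negative charge on C1 at the transition state.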